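`C[C@H:5]1[CH:6]=[C:8](c2cccc(F)c2)[CH2:2][C:9]1=[O:3]>>C/[CH:5]=[CH:6]/[C:8](c1cccc(F)c1)=[CH2:2].[C-:9]#[O+:3]`

`C[C@H:5]1[CH:6]=[C:8](C=O)[CH2:2][C:9]1=[O:3]>>C/[CH:5]=[CH:6]/[C:8](C=O)=[CH2:2].[C-:9]#[O+:3]`

Read from left to right, both reactions drawn here are of one class: each is a cheletropic loss of carbon monoxide from a cyclic ketone to a diene.

What stays the same in both reactions is the ring: a five-membered cyclic ketone with one carbon-carbon double bond and a methyl group on a ring carbon next to the carbonyl. The carbonyl carbon C9, double-bonded to O3, is joined to C5 and to C2. C5 carries the methyl group and is a stereocentre, C2 is a methylene carbon, and C6 and C8 are the two carbons of the double bond, with C6 bonded to C5 and C8 bonded to C2. In each reaction C5-C9 and C2-C9 break, and no new bond between separate atoms forms. C9 and O3 leave as carbon monoxide, with C9-O3 rising to a triple bond. In the open chain of four carbons that remains, C5-C6 rises to a double bond, C8-C2 rises to a double bond and C6-C8 drops to a single bond, and C5 is no longer a stereocentre. The one group that is changed sits on C8: a 3-fluorophenyl ring in the 3-fluorophenyl member, a formyl group in the formyl member. C8 is an end of neither breaking bond. It stands next to C2, and it is the atom shared by C6-C8 and C8-C2. Beside carbon monoxide, the 3-fluorophenyl member gives the diene `C=C(/C=C/C)c1cccc(F)c1` and the formyl member gives the diene `C=C(C=O)/C=C/C`.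

Both levels use one set of geometries, optimised at B3LYP-D3(BJ)/def2-SVP; every barrier below is an electronic energy in the gas phase; either member's barrier starts from the reactant at its lowest located minimum; at 1.0 kcal/mol or less a gap counts as too close to call. At B3LYP-D3(BJ)/def2-SVP, the 3-fluorophenyl member has a barrier of 52.9 kcal/mol and the formyl member one of 49.6 kcal/mol; the formyl member's is the lower by 3.3 kcal/mol. The 3-fluorophenyl member's barrier stands at 48.9 kcal/mol and the formyl member's at 46.2 kcal/mol at B3LYP-D3(BJ)/def2-TZVP, a gap of 2.7 kcal/mol with the formyl member as the lower. From B3LYP-D3(BJ)/def2-SVP to B3LYP-D3(BJ)/def2-TZVP the 3-fluorophenyl member's barrier moves by -4.0 kcal/mol and the formyl member's by -3.4 kcal/mol; the formyl member's barrier less the 3-fluorophenyl member's makes a gap of -3.3 kcal/mol before the change and of -2.7 kcal/mol after, a move of 0.6 kcal/mol. Over 320 counted pairs, made of 264 reactions of this class, the median size of a barrier's move is 3.4 kcal/mol, that of a gap's move 0.2 kcal/mol; 0.5 kcal/mol or less is the move of eight gaps in ten; the order that is called at B3LYP-D3(BJ)/def2-SVP, in 131 pairs, stands at B3LYP-D3(BJ)/def2-TZVP in 107, is turned round in none and is too close to call in 24; the count takes in this pair too. Should a further pair of this class come up, take the gap at B3LYP-D3(BJ)/def2-SVP as the estimate of the gap at B3LYP-D3(BJ)/def2-TZVP, usually to within 0.5 kcal/mol; against a gap's 0.2 kcal/mol, a barrier's own median move is 3.4 kcal/mol: twice as much or more; how true either level is lies outside these numbers. For this pair the gap's move is 0.6 kcal/mol: beyond the 0.5 kcal/mol that covers eight cases of ten; and the order stands: the lower barrier is the formyl member's at B3LYP-D3(BJ)/def2-SVP and at B3LYP-D3(BJ)/def2-TZVP.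

How often such an estimate holds was counted on some computed cases of the class; for further cases it may hold less often.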